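What can you say about this barrier before anything is computed for this molecule? Start with the drawings, and keep the energies for a little while.

The reactant is `C[C@@:9](O)([O:7]O)[CH2:1][NH2:6]`. Look at C9. It carries a methyl group, a hydroxyl group, the hydroperoxy group through O7, and the methylene carbon C1. On C1 sits the amino nitrogen N6. Now the product, `C[C@:9](O)([NH2:6])[CH2:1][O:7]O`. What has happened? The two groups have changed places. N6 now sits on C9, and O7, with its second oxygen still attached, now sits on C1. The carbon skeleton is as it was.

Write out the bonds. C9-N6 forms and C1-O7 forms. C9-O7 breaks and C1-N6 breaks. That is two bonds made and two bonds lost within one molecule. How do the reacting atoms lie at the transition state? C9, O7, C1 and N6 form a ring of four atoms.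

How high is the climb for such an exchange? A word on conventions is due: what follows is electronic energy at ωB97M-V/def2-TZVP on geometries from B3LYP-D3(BJ)/def2-SVP in the gas phase wherever nothing else is named, with each barrier counted from the minimum at the reactant end of the path. For this molecule the saddle point stands at a barrier of 85.4 kcal/mol in electronic energy above the minimum at the reactant end of the path at ωB97M-V/def2-TZVP//B3LYP-D3(BJ)/def2-SVP in the gas phase. And where does the product end up? The path closes with a reaction energy of 4.5 kcal/mol in electronic energy between the minima at the two ends of the path at ωB97M-V/def2-TZVP//B3LYP-D3(BJ)/def2-SVP in the gas phase.

Now go back to the opening question. You have the list of changing bonds, and that list places the reaction among relatives.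

The class is defined by the bonds that form and break (C9-N6 and C1-O7 form, and C9-O7 and C1-N6 break), by one reactant molecule and by the RGD1 data set, computed anew at B3LYP-D3(BJ)/def2-SVP; nothing else is shared by rule. The numbers of the class are counted over the 52 reactions of this class from the RGD1 data set that we have computed anew, each with a path of our own that joins its two ends.

What does this collection offer as an anchor? It offers a median barrier of the class of 80.5 kcal/mol in electronic energy above the minimum at the reactant end of the path. Toward the upper end of the spread you find a 90th-percentile barrier of the class of 88.6 kcal/mol. How did the card do for our molecule? Here, the class card's estimate of 80.3 kcal/mol for the barrier in electronic energy above the minimum at the reactant end of the path at ωB97M-V/def2-TZVP//B3LYP-D3(BJ)/def2-SVP in the gas phase, made without this reaction, came out 5.1 kcal/mol too low. What is its record over the collection? The count yields a mean absolute error of 4.8 kcal/mol for the card's own estimate of the barrier in electronic energy (the median of the other members), each member left out in turn.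

Can the same be done for the geometry of the saddle point? Take the two bonds at the carbon that bears the hydroxyl group. The collection shows a median C9-N6 length of 1.69 Å at the transition states of the class and a 10th-percentile C9-N6 length of 1.56 Å. For our case, the class card's estimate of 1.69 Å for C9-N6 at the transition state, made without this reaction, came out 0.11 Å too short. And the bond to oxygen? The spread runs between a 10th-percentile C9-O7 length of 1.88 Å at the transition states of the class and a 90th-percentile C9-O7 length of 2.44 Å. For this molecule, the class card's estimate of 2.32 Å for C9-O7 at the transition state, made without this reaction, came out 0.05 Å too short. At the methylene carbon, the class card's estimate of 2.27 Å for C1-O7 at the transition state, made without this reaction, came out 0.14 Å too long, and the class card's estimate of 1.68 Å for C1-N6 at the transition state, made without this reaction, came out 0.01 Å too long. The optimised saddle point itself has C9-N6 at 1.80 Å and C1-O7 at 2.13 Å and C9-O7 at 2.37 Å and C1-N6 at 1.67 Å at the transition state.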